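I start with what is drawn. The hydrogen member is `N[C:5](=[O:3])/[C:9](N)=[CH:8]/O`, the methyl member is `C/[C:8](O)=[C:9](/N)[C:5](N)=[O:3]`. Each has an amide carbonyl, C5 with O3, attached to C9. C9 carries an amino group and is double-bonded to C8. C8 carries a hydroxyl group. The fourth place on C8 is the one that varies: a hydrogen atom in one case, a methyl group in the other.

What has to happen? The whole step for the hydrogen member is `N[C:5](=[O:3])/[C:9](N)=[CH:8]/O>>N[C:5]1=[C:9](N)[C@@H:8](O)[O:3]1`. O3 reaches across and C8-O3 forms. That closes a ring of four atoms: O3, C5, C9, C8. As drawn, C9-C8 drops to a single bond. C5-C9 rises to a double bond. C5-O3 drops to a single bond. The methyl member does the same thing with the same four atoms.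

Where does the change sit? Directly on C8, the carbon that receives the new bond. It is on a reacting atom, neither beside one nor further off.

Now the view from the structures alone. The forecaster reasoned that the methyl group would stabilize the flat double bond of the reactant, and that this help would be lost as C8 turns tetrahedral. It reasoned that a carbon with four heavy neighbours in a small ring should be harder to build than one that keeps a hydrogen. The forecaster thought that the motion was essentially neutral, so that the methyl group's mild donation would bring no help at the transition state. The hydrogen member was expected to close the ring more easily.

I need energies now, and a convention for them: unless something else is named, an energy here is an electronic energy at ωB97M-V/def2-TZVP on geometries from B3LYP-D3(BJ)/def2-SVP in the gas phase, and a barrier is counted from the minimum at the reactant end of the path. On the two climbs, the barrier in electronic energy above the minimum at the reactant end of the path at ωB97M-V/def2-TZVP//B3LYP-D3(BJ)/def2-SVP in the gas phase of the methyl member and that of the hydrogen member lie 0.9 kcal/mol apart, which counts as about the same. On the two barriers side by side: the blind forecast that the hydrogen member would have the lower barrier does not hold: the barrier in electronic energy above the minimum at the reactant end of the path at ωB97M-V/def2-TZVP//B3LYP-D3(BJ)/def2-SVP in the gas phase for the hydrogen member, 47.2 kcal/mol, and that for the methyl member, 46.3 kcal/mol, are about the same.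

Next I look at each transition state. On its place along the path, the transition state is central in both members.

Charges come next, and I fix the terms: by bond order is meant the Wiberg bond order in the IAO basis, by charge the IAO charge, at B3LYP-D3(BJ)/def2-SVP. I ask about C8, the atom that carries the varied group. The calculation finds that the charge on C8 at the transition state of the hydrogen member, 0.24 e, is more negative than that at the transition state of the methyl member, 0.39 e. Then its new partner, the oxygen. For O3 the calculation finds that the charge on O3 at the transition state of the hydrogen member, -0.50 e, is more positive than that at the transition state of the methyl member, -0.53 e.

Where does the step end? At the four-membered rings `NC1=C(N)[C@@H](O)O1` and `CC1(O)OC(N)=C1N`. According to the calculation, the reaction energy in electronic energy between the minima at the two ends of the path at ωB97M-V/def2-TZVP//B3LYP-D3(BJ)/def2-SVP in the gas phase for the methyl member, 34.3 kcal/mol, is lower than that for the hydrogen member, 36.2 kcal/mol.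

One more check, at the level of the geometries themselves. There the calculation gives a barrier of 48.5 kcal/mol in electronic energy above the minimum at the reactant end of the path at B3LYP-D3(BJ)/def2-SVP in the gas phase for the hydrogen member. Beside it stands a barrier of 48.4 kcal/mol in electronic energy above the minimum at the reactant end of the path at B3LYP-D3(BJ)/def2-SVP in the gas phase for the methyl member.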